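The forecaster could see the structures, the bonds that change, the level and the medium; it could see no number of the calculation. The reaction as drawn is `n1[c:3](c(cc2cc(ccc21)-c1cnccc1)[N+]([O-])=O)[O-:5].[CH3:7][Br:1]>>c1ccncc1-c1cc2c(cc1)n[c:3]([O:5][CH3:7])c([N+]([O-])=O)c2.[Br-:1]`. The change drawn is a halide displacement at carbon by an aryloxide. In the substrate O5 bears the negative charge and sits on ring carbon C3, and in the bromomethane C7 bears Br1. O5-C7 forms and C7-Br1 breaks.

The forecaster pictured a single backside displacement at the methyl carbon. It judged the oxygen a weak nucleophile. The charge on O5 was thought to spread into the ring nitrogen, into the nitro group and across the extended aromatic system. Such an oxygen should be much less eager to bond to carbon than a simple alkoxide. The forecaster argued that the step should still release energy, because a carbon-oxygen bond should be stronger than the carbon-bromine bond and bromide should be a very stable anion. The driving force should stay moderate because the charge would be well stabilised in the reactant. The forecaster concluded that the intrinsic barrier should be only partly lowered. It reasoned that the transition state should show a stretched bond to bromine and a long forming bond to oxygen.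

How high is the climb? OrbMol v2 (a neural network potential) gave the geometries and energies. The scale is gas-phase electronic energy, from the two partners' complex, unless said otherwise. The calculation returns a barrier of 15.9 kcal/mol; the blind forecast of 16.0 kcal/mol for the barrier ended up 0.1 kcal/mol too high. The path was followed from a single starting conformer.

Now the geometry of the saddle point. GFN2-xTB gave charges and Wiberg bond orders. Around the reacting centre the bond orders appear as an O5-C7 bond order of 0.32 at the saddle point, a C7-Br1 bond order of 0.58 and a C3-O5 bond order of 1.44. The arrangement across the methyl carbon shows O5-C7-Br1 at 177° at the saddle. The substrate has given up charge at the transition state, and the bromomethane has taken up charge at the transition state.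

The lengths come next. The bond to bromine appears with a C7-Br1 separation of 1.96 Å at the reactant end. Beside it stands a C7-Br1 distance of 2.41 Å at the transition state; the guess of 2.30 Å for C7-Br1 ended up 0.11 Å too short. The new bond to oxygen shows an O5-C7 length of 1.46 Å at the path's product end. Its counterpart in the other picture is an O5-C7 distance of 1.99 Å at the transition state; the forecast of 2.00 Å for O5-C7 was 0.01 Å too long. The potential imitates ωB97M-V in def2-TZVPD.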